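`O=[C:8]1[CH2:2][C@:1](c2cccc(F)c2)(C(F)(F)F)[O:5]1`

Groups at the reacting atoms, straight from the drawing: C1 carries a trifluoromethyl group and a meta-fluorophenyl ring, C2 is a methylene with two hydrogens, C8 bears a carbonyl oxygen, and O5 has only its two ring bonds. Drawn as a whole, the reaction is `O=[C:8]1[CH2:2][C@:1](c2cccc(F)c2)(C(F)(F)F)[O:5]1>>O=[C:8]=[CH2:2].Fc1cccc([C:1](C(F)(F)F)=[O:5])c1`. The step drawn here, read from left to right, is a [2+2] cycloreversion of a beta-lactone to a ketene and a carbonyl compound.

The left side is a single molecule, `O=[C:8]1[CH2:2][C@:1](c2cccc(F)c2)(C(F)(F)F)[O:5]1`, a four-membered ring of one oxygen and three carbons. C8 is the lactone carbonyl carbon, bonded to C2 and O5, and C1 closes the ring from the other side, also bonded to C2 and O5. C1 has four different substituents and is drawn with a defined configuration.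

The right side is two separate molecules. The ketene, `[CH2:2]=[C:8]=O`, is made of C2, C8 and the oxygen on C8. The carbonyl compound, `[O:5]=[C:1](c1cccc(F)c1)C(F)(F)F`, is a ketone with O5 as its carbonyl oxygen on C1.

Two bonds break: C2-C1 and O5-C8. No pair of atoms that was unconnected on the left is bonded on the right. C2-C8 rises to a double bond, which leaves C2 as the terminal methylene of the ketene and C8 with two double bonds, one to C2 and one to its oxygen. C1-O5 rises to a double bond as well. C1 has three neighbours in the ketone, and the configuration drawn at C1 is gone.

Electronic energies in the gas phase are used throughout; a reaction energy is the difference between the separate, relaxed molecules of the two sides; one set of geometries, optimised at B3LYP-D3(BJ)/def2-SVP, serves both levels. For this step the calculation gives a reaction energy of 30.6 kcal/mol at M06-2X/def2-TZVP and of 32.3 kcal/mol at ωB97M-V/def2-TZVP: the reaction energy shifts by +1.7 kcal/mol. In this class, with 167 steps counted, the median shift is +1.6 kcal/mol and eight of ten fall between +1.0 kcal/mol and +2.1 kcal/mol; among those counted, this step lies inside that span. For a further step in this class, add 1.6 kcal/mol to its reaction energy at M06-2X/def2-TZVP to estimate the one at ωB97M-V/def2-TZVP, usually to within 0.6 kcal/mol, that span's farthest reach from its median; what the margin covers is the shift's spread among the counted steps, not the error of either level. On this step: 30.6 kcal/mol plus 1.6 kcal/mol gives 32.2 kcal/mol; the value computed at ωB97M-V/def2-TZVP is 32.3 kcal/mol; the difference, 0.1 kcal/mol, is inside the margin.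

How often such an estimate holds was counted on some computed cases of the class; for further cases it may hold less often.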